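`[CH2:8]=[N+:9]=[N-:7].FC(F)[C:2]#[CH:4]>>FC(F)[C:2]1=[CH:4][N:7]=[N:9][CH2:8]1`

`COC(=O)[CH:8]=[N+:9]=[N-:7].FC(F)[C:2]#[CH:4]>>COC(=O)[C@@H:8]1[N:9]=[N:7][CH:4]=[C:2]1C(F)F`

The two reactions shown share their class: either one, taken from left to right as drawn, is a 1,3-dipolar cycloaddition of a diazo compound to an alkyne.

A single group separates the two reactions: where the hydrogen member has a hydrogen on C8, the methoxycarbonyl member has a methoxycarbonyl group. On the left-hand side of each reaction stand two molecules. One is the diazo compound, with the chain C8, N9, N7, a double bond C8-N9, a formal positive charge on N9 and a formal negative charge on N7. The other is the alkyne, with a triple bond C2-C4, a difluoromethyl group on C2 and a hydrogen on C4. On the right-hand side of each stands one molecule, a five-membered ring of C2, C4, N7, N9 and C8 that carries no formal charges. It has two bonds that the left-hand side lacks: C8-C2 forms and N7-C4 forms. No bond between two atoms is gone outright; C8-N9 drops to a single bond, and C2-C4 drops to a double bond. The changed group sits directly on C8, an atom whose bonds change, and it is bonded there through its carbonyl carbon on both sides of the reaction. In the ring, the difluoromethyl group stands on the neighbouring atom C2.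

Two reaction energies within 1.0 kcal/mol of each other are too close to call; otherwise the more negative one is named as the lower; the four numbers rest on the structures optimised in the gas phase; what is compared throughout is the electronic reaction energy at B3LYP-D3(BJ)/def2-SVP; a reaction energy is, for both members, the difference between the separate, relaxed molecules of the two sides, left-hand side subtracted from right-hand side.

In the gas phase the reaction energy of the hydrogen member is -58.7 kcal/mol and that of the methoxycarbonyl member -50.4 kcal/mol; the difference comes to 8.3 kcal/mol, and the lower value belongs to the hydrogen member.

For the reaction energy in a conductor-like polarizable continuum model of toluene the calculation returns -59.5 kcal/mol for the hydrogen member and -50.2 kcal/mol for the methoxycarbonyl member: a difference of 9.3 kcal/mol, and the hydrogen member lies lower.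

On paper, the methoxycarbonyl member's reaction forwards and the hydrogen member's backwards add up to an exchange, whose energy is the methoxycarbonyl member's reaction energy less the hydrogen member's.

From the gas phase to the conductor-like model of toluene, -0.8 kcal/mol is the shift of the hydrogen member's reaction energy and +0.2 kcal/mol that of the methoxycarbonyl member's; the difference between the two changes by 1.0 kcal/mol, from +8.3 kcal/mol to +9.3 kcal/mol.

From 315 reactions of this class 329 pairs were formed and counted: this change of medium shifts a reaction energy by 0.5 kcal/mol and the difference within a pair by 0.3 kcal/mol, median sizes; in eight pairs out of ten the difference changes by at most 0.8 kcal/mol; for the 261 pairs that can be ranked in the gas phase, the ranking in the conductor-like model of toluene is the same in 241, reversed in none and too close to call in 20; this pair is part of that count.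

In the case of one more pair from this class, the difference in the conductor-like model of toluene can be put equal to the one in the gas phase, a rule that is off by 0.8 kcal/mol or less eight times out of ten; of the 261 ranked pairs the ranking survives in 241; one reaction energy alone shifts by 0.5 kcal/mol in the median, more than the 0.3 kcal/mol of a difference but short of double; what is measured is the change of medium, not the error of the continuum model.

Held against that rule, this pair's difference changes by 1.0 kcal/mol, outside the rule's 0.8 kcal/mol; in the gas phase as in the conductor-like model of toluene, the lower reaction energy belongs to the hydrogen member.

How often such an estimate holds was counted on some computed cases of the class; for further cases it may hold less often.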